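`COc1cccc([S@@:5](=O)[O:6][CH2:7][CH:3]=[CH2:9])c1>>COc1cccc([S:5](=O)([CH2:9][CH:3]=[CH2:7])=[O:6])c1`

`N#Cc1ccc([S@:5](=O)[O:6][CH2:7][CH:3]=[CH2:9])cc1>>N#Cc1ccc([S:5](=O)([CH2:9][CH:3]=[CH2:7])=[O:6])cc1`

The two reactions drawn here belong to one class: read from left to right, each is a [2,3] rearrangement of an allyl sulfinate to an allyl sulfone.

Handedness aside, the single change between the two structures is the aryl ring on S5: the 3-methoxyphenyl member carries a 3-methoxyphenyl ring there, the 4-cyanophenyl member a 4-cyanophenyl ring. The rest of the two drawings is identical, except that the starting molecules are drawn with opposite configurations at S5; the hand is arbitrary, since enantiomers have the same barrier. In each starting molecule, S5 holds the aryl ring, a doubly bonded oxygen and O6. O6 carries the allyl chain, in which C7 is joined to C3 and C3 is double-bonded to the terminal carbon C9. In both reactions, C9-S5 forms and C7-O6 breaks. In the same step, C3-C7 rises to a double bond, C9-C3 drops to a single bond and O6-S5 rises to a double bond. The aryl ring sits directly on S5, an atom that gains a bond, and its own bond to S5 stays in place. The methoxy group stands meta to the ring carbon bonded to S5, the cyano group para to it, and both lie further off from the reacting atoms. Each product is an allyl sulfone: S5 holds two doubly bonded oxygens, the aryl ring and C9, with C9 joined to C3 and C3 double-bonded to C7.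

Both levels use one set of geometries, optimised at B3LYP-D3(BJ)/def2-SVP; a barrier means, for both members, the height above the reactant at its lowest located minimum; two barriers that lie 1.0 kcal/mol or less apart count as too close to call; the barriers are given in electronic energy, in the gas phase. At B3LYP-D3(BJ)/def2-SVP the calculation gives 33.6 kcal/mol for the 3-methoxyphenyl member and 36.0 kcal/mol for the 4-cyanophenyl member: the 3-methoxyphenyl member has the lower barrier, by 2.4 kcal/mol. At ωB97M-V/def2-TZVP, the 3-methoxyphenyl member has a barrier of 34.9 kcal/mol and the 4-cyanophenyl member one of 36.7 kcal/mol: the 3-methoxyphenyl member has the lower barrier, by 1.8 kcal/mol. Set against B3LYP-D3(BJ)/def2-SVP, ωB97M-V/def2-TZVP moves the 3-methoxyphenyl member's barrier by +1.3 kcal/mol and the 4-cyanophenyl member's by +0.7 kcal/mol; with its sign, as the 4-cyanophenyl member's barrier less the 3-methoxyphenyl member's, the gap reads +2.4 kcal/mol and then +1.8 kcal/mol: a move of 0.6 kcal/mol. Across 69 counted pairs of 54 reactions in this class, barriers move by 1.2 kcal/mol in the median, gaps by 0.5 kcal/mol, each taken without its sign; in eight of ten pairs the gap moves by 0.9 kcal/mol at most; the order that is called at B3LYP-D3(BJ)/def2-SVP, in 43 pairs, stands at ωB97M-V/def2-TZVP in 36, is turned round in none and is too close to call in 7; the class's count takes in this pair too. Where a further pair of the class comes in, take the gap at B3LYP-D3(BJ)/def2-SVP as the estimate of the gap at ωB97M-V/def2-TZVP, usually to within 0.9 kcal/mol; a barrier by itself moves by 1.2 kcal/mol in the median, at least twice as far as a gap (0.5 kcal/mol); how true either level is lies outside these numbers. This pair's gap moves by 0.6 kcal/mol, within the allowance of 0.9 kcal/mol; the pair's order holds: the 3-methoxyphenyl member has the lower barrier at B3LYP-D3(BJ)/def2-SVP and at ωB97M-V/def2-TZVP.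

How often such an estimate holds was counted on some computed cases of the class; for further cases it may hold less often.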